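`CC(C)([C:8](=O)[N:1](C)C)[CH:7]=[CH2:4]`

The reactant `C=[CH:7][C:2](C)(C)[C:8](=[O:6])[N:1](C)C` is built around C2, a carbon with four carbon neighbours: two methyl groups, the vinyl carbon C7 and the carbonyl carbon C8. C8 bears O6 and the dimethylamino nitrogen N1, and C7 is double-bonded to a methylene end, C4. So the amide nitrogen and the vinyl group sit on neighbouring carbons, with C2 between them.

This one reactant has two channels. Channel 2 is drawn as `C=[CH:7][C:2](C)(C)[C:8](=[O:6])[N:1](C)C>>C[C:2](C)=[C:8]=[O:6].C=[CH:7][N:1](C)C`. Here N1-C8 and C2-C7 break and the new bond N1-C7 forms. The products are two molecules, `C[C:2](C)=[C:8]=[O:6]` and `C=CN(C)C`. C2-C8 rises to a double bond in `CC(C)=C=O`.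

Channel 1 is drawn as `CC(C)([C:8](=O)[N:1](C)C)[CH:7]=[CH2:4]>>CC1(C)[C:8](=O)[CH2:4][CH:7]1[N:1](C)C`. Again N1-C8 breaks and N1-C7 forms, but here the new bond C8-C4 forms too and C7-C4 drops to a single bond. Everything stays in one molecule, `C[N:1](C)[CH:7]1[CH2:4][C:8](=O)C1(C)C`, with a four-membered ring holding C8, C4, C7 and the carbon with the two methyl groups. In both products N1 sits on C7 and has left C8. The difference lies at C7 and C8: in channel 2 C7 has lost C2, and in channel 1 C8 has gained C4.

From the structures alone, the forecaster reasoned that channel 1 would balance each broken bond with a new one. It thought that the two methyl groups would hold the vinyl and carbonyl arms close and ease the ring closure. The forecaster argued that channel 2 would have to stretch a strong carbon-carbon sigma bond, and that this cleavage would be costly. It judged that the ketene product would be a high-energy molecule. The forecaster expected that channel 1 would have the lower barrier, and it guessed a size for the gap as well.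

What follows is electronic energy at B3LYP-D3/TZVP in the gas phase wherever nothing else is named, with each barrier counted from the reactant as the data set optimised it on its own. The energies are the RGD1 data set's own, at B3LYP-D3/TZVP; the set assigned each saddle point to its reaction with a trained classifier and reports no path followed from any of them at a DFT level; bond orders and charges are ours, at B3LYP-D3(BJ)/def2-SVP on the data set's geometries.

Now the barriers. The blind forecast that channel 1 would have the lower barrier does not hold: the barrier in electronic energy at B3LYP-D3/TZVP in the gas phase (above the reactant as the data set optimised it on its own) on channel 1, 84.2 kcal/mol, is higher than that on channel 2, 78.1 kcal/mol. The blind forecast of 10.0 kcal/mol for the gap by which channel 1 would lie below the other, both barriers taken in electronic energy at B3LYP-D3/TZVP in the gas phase (above the reactant as the data set optimised it on its own), came out 16.1 kcal/mol too large. Putting the two barriers next to each other, channel 2 has the lower barrier of the two channels told here, and the barrier in electronic energy at B3LYP-D3/TZVP in the gas phase (above the reactant as the data set optimised it on its own) of channel 2 lies 6.1 kcal/mol below that of channel 1.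

Now the energy balance of each drawn equation. The reaction energy in electronic energy at B3LYP-D3/TZVP in the gas phase (between the molecules of the two sides, each as the data set optimised it on its own) on channel 1, 14.0 kcal/mol, is lower than that on channel 2, 32.4 kcal/mol.

What do the two saddle points look like? Bond orders are Wiberg bond orders in the IAO basis and charges are IAO charges, at B3LYP-D3(BJ)/def2-SVP on the data set's geometries. At the saddle point of channel 2, four of the five labelled atoms form a ring and a changing bond lies outside it. In channel 1 the reacting atoms form a ring of four.

In channel 2 the bonds to watch are N1-C7, C2-C7 and N1-C8. Here on average the three forming and breaking bonds stand at 50% of their change in bond order at the transition state of channel 2. Within that average, at the transition state of channel 2, N1-C7 is further along than C2-C7, and N1-C7 is further along than N1-C8 at the transition state of channel 2.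

In channel 1 the bonds to watch are C8-C4, N1-C7 and N1-C8. There on average the three forming and breaking bonds stand at 56% of their change in bond order at the transition state of channel 1. Within that average, at the transition state of channel 1, C8-C4 is less advanced than N1-C7, and at the transition state of channel 1, N1-C7 is further along than N1-C8.

On the position of each saddle point between its two sides, the transition state is central in both channels. Another measure asks how evenly those bonds stand at the saddle point: the synchronicity at the transition state of channel 2, 0.83, is larger than that at the transition state of channel 1, 0.74.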